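`C[c:1]1[n:10][n:4][cH:2][n:11][n:8]1.[CH2:6]=[CH2:9]>>C[C@@:1]12[N:10]=[N:4][C@@H:2]([N:11]=[N:8]1)[CH2:9][CH2:6]2`

`C[c:1]1[n:10][n:4][cH:2][n:11][n:8]1.CCS[CH:6]=[CH2:9]>>CCS[C@H:6]1[C@:1]2(C)[N:10]=[N:4][C@@H:2]([N:11]=[N:8]2)[CH2:9]1`

Each of the two reactions drawn here, read from left to right, is a Diels-Alder reaction of an azine with an alkene or allene.

One thing differs between the two drawings: C6 of the alkene carries a hydrogen in the hydrogen member and an ethylthio group, bound through its sulfur, in the ethylthio member. The alkene of the hydrogen member is plain ethene, and that of the ethylthio member is a vinyl sulfide; both have a C6-C9 double bond. The other partner is the same in both, a methyl tetrazine: a six-membered ring of two carbons and four nitrogens. C1 bears the methyl group, C2 bears a hydrogen, and the two carbons stand opposite each other, with N10 and N4 on one side and N8 and N11 on the other. In both members, two new bonds form, C1-C6 and C2-C9, and no bond breaks as drawn. C6-C9 drops to a single bond. C1-N8, C1-N10, N11-C2 and N4-C2 each drop to a single bond, while N8-N11 and N10-N4 each rise to a double bond. The ethylthio group sits directly on C6, an atom that gains a bond. Each product is a bridged bicycle with C1 and C2 as bridgeheads, linked by three two-atom bridges: N10-N4, N8-N11 and C6-C9. The methyl group stays on C1, and in the ethylthio member's product the ethylthio group stays on C6, beside C1.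

The kind of energy and the medium stay the same throughout: electronic energy, in the gas phase; the energies at both levels rest on the geometries optimised at B3LYP-D3(BJ)/def2-SVP; two barriers that lie 1.0 kcal/mol or less apart count as too close to call; for either member a barrier is the height above the separated molecules.

At B3LYP-D3(BJ)/def2-SVP, the hydrogen member has a barrier of 8.6 kcal/mol and the ethylthio member one of 8.6 kcal/mol; no gap shows to the tenth: too close to call.

At B3LYP-D3(BJ)/def2-TZVP one finds a barrier of 11.4 kcal/mol for the hydrogen member and of 12.9 kcal/mol for the ethylthio member; the hydrogen member's is the lower by 1.5 kcal/mol.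

The barriers move by +2.8 kcal/mol for the hydrogen member and by +4.3 kcal/mol for the ethylthio member between B3LYP-D3(BJ)/def2-SVP and B3LYP-D3(BJ)/def2-TZVP; the gap, the ethylthio member's barrier less the hydrogen member's, goes from 0.0 kcal/mol to +1.5 kcal/mol: a move of 1.5 kcal/mol.

Taking the counted pairs of the class together, 406 pairs of 314 reactions, the same change of level moves a barrier by 4.3 kcal/mol in the median and a pair's gap by 0.6 kcal/mol, sizes without sign; eight of ten gaps move by 1.3 kcal/mol or less; among the 254 pairs with a called gap at B3LYP-D3(BJ)/def2-SVP the order is the same at B3LYP-D3(BJ)/def2-TZVP for 203, the other way round for none and too close to call for 51; the count holds this pair too.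

When a further pair of the class is taken up, the gap at B3LYP-D3(BJ)/def2-SVP carries over to B3LYP-D3(BJ)/def2-TZVP as it is, within 1.3 kcal/mol in eight cases of ten; against a gap's 0.6 kcal/mol, a barrier's own median move is 4.3 kcal/mol: twice as much or more; these numbers are on the change of level alone, not on how true either level is.

The gap of this pair moves by 1.5 kcal/mol, which lies beyond the 1.3 kcal/mol of eight in ten; at B3LYP-D3(BJ)/def2-SVP the two are too close to call; at B3LYP-D3(BJ)/def2-TZVP the hydrogen member has the lower barrier.

How often such an estimate holds was counted on some computed cases of the class; for further cases it may hold less often.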